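Three bonds change as drawn in `O=[CH:1]CC(O)(O)[CH:7]=[O:8]>>O=[C:1]1CC(O)(O)[CH:7]1[OH:8]`: C7-C1 forms, O8-H1 forms and C1-H1 breaks. The reactant is an open chain with an aldehyde group at each end, a methylene group and a carbon bearing two hydroxyl groups between them. The product is a four-membered carbon ring that carries a ketone, the two hydroxyl groups and a new hydroxyl group.

In e, and in the order reactant end of the path, transition state, product end, the named atoms bear these IAO charges, at B3LYP-D3(BJ)/def2-SVP: C1 0.26, 0.30, 0.37; H1 0.10, 0.37, 0.36; O8 -0.36, -0.59, -0.51; C7 0.23, 0.03, -0.01. O8 is the carbonyl oxygen of the aldehyde group next to the carbon with the two hydroxyl groups, and on the way to the transition state O8 has become more negative by 0.23 e: the largest such shift among the named atoms. H1 is the hydrogen on the carbonyl carbon of the other aldehyde group, the one attached to the methylene group; the largest shift toward positive charge among the named atoms on the way to the transition state is H1's: 0.27 e.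

Once more in the order reactant end of the path, transition state, product end, the bonds that change have these Wiberg orders (IAO basis, at B3LYP-D3(BJ)/def2-SVP): C7-C1 0.00, 0.37, 0.94; O8-H1 0.00, 0.24, 0.84; C1-H1 0.90, 0.13, 0.00; C7-O8 1.92, 1.07, 0.99. The reacting atoms C1, H1, O8 and C7 form a ring of four atoms at the transition state. H1 leaves the carbonyl carbon C1 and ends on O8 as the hydrogen of the new hydroxyl group; in the calculation, of the bonds that form or break, C1-H1, which breaks, has come furthest at the transition state, 86% of its change in bond order, and O8-H1, which forms, least, 29%. Over the bonds that form or break (C7-C1, O8-H1 and C1-H1), and not over those that only change their order, the synchronicity at the transition state comes to 0.67; at 1 all of them would have gone through the same share of their change in bond order. The Wiberg orders of an atom's own changing bonds, summed at the reactant end of the path, then at the transition state, then at the product end: O8 (O8-H1 and C7-O8): 1.92, 1.31, 1.83, with its lowest value at the transition state; H1 (O8-H1 and C1-H1): 0.90, 0.37, 0.84, with its lowest value at the transition state. For this ring closure with transfer of the aldehyde hydrogen the calculation gives a barrier of 83.8 kcal/mol in electronic energy above the minimum at the reactant end of the path at ωB97M-V/def2-TZVP//B3LYP-D3(BJ)/def2-SVP in the gas phase.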